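`C[C:5](C)=[S+:4][O-:3].[CH2:7]=[CH2:1]`

Two methyl groups sit on C5 of the sulfine, and C7 and C1 of ethene each carry two hydrogens: `C[C:5](C)=[S+:4][O-:3].[CH2:7]=[CH2:1]>>C[C:5]1(C)[S:4][O:3][CH2:1][CH2:7]1`.

As drawn, from left to right, this step is a 1,3-dipolar cycloaddition of a sulfine (a thiocarbonyl oxide) to an alkene.

What stands on each side? On the left, the sulfine is an open chain of C5, S4 and O3, with a double bond between C5 and S4, a formal positive charge on S4 and a formal negative charge on O3. Beside it, ethene is two methylene carbons, C7 and C1, joined by a double bond. On the right stands one neutral molecule, a saturated ring of five atoms.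

Which bonds are new? Two bonds form: C5-C7 and O3-C1.

What becomes of the double bonds? C5-S4 drops to a single bond, and C7-C1 drops to a single bond.

What surrounds the reacting carbons in the product? C5 keeps its two methyl groups, and C7 and C1 remain methylene groups.

The energies are electronic, in the gas phase; the geometries come from B3LYP-D3(BJ)/def2-SVP and stay the same at both levels; each reaction energy is taken between the separate, relaxed molecules of the two sides.

From B3LYP/def2-SVP to B3LYP-D3(BJ)/def2-SVP this step's reaction energy goes from -33.3 kcal/mol to -39.4 kcal/mol: a shift of -6.1 kcal/mol.

In this class, with 512 steps counted, the median shift is -9.6 kcal/mol and eight of ten fall between -11.6 kcal/mol and -7.4 kcal/mol; among those counted, this step lies over that span.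

With a further step of this class in hand, its reaction energy at B3LYP/def2-SVP less 9.6 kcal/mol stands for the one at B3LYP-D3(BJ)/def2-SVP, with a margin of 2.2 kcal/mol, that span's farthest reach from its median; what the margin covers is the shift's spread among the counted steps, not the error of either level.

This step by the rule: -33.3 kcal/mol less 9.6 kcal/mol comes to -42.9 kcal/mol; at B3LYP-D3(BJ)/def2-SVP the calculation gives -39.4 kcal/mol; 3.5 kcal/mol apart, outside the margin. The def2-SVP basis is too small for the bonds of oxidised sulfur. On the same geometries the more reliable ωB97M-V/def2-TZVP gives this step a reaction energy of -31.7 kcal/mol.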